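What is on the page has to be known before anything else: `CC[N+:7](=[CH2:3])[O-:1].C[CH:4]=[CH2:5]>>CC[N:7]1[CH2:3][CH2:5][C@H:4](C)[O:1]1`. The forecaster reasoned that the oxygen, nitrogen and carbon of the left-hand molecule would act as a three-atom dipole and add across the carbon-carbon double bond to close a five-membered ring. The step drawn here, read from left to right, is a 1,3-dipolar cycloaddition of a nitrone to an alkene. Partner A is `[CH2:3]=[N+:7]([O-:1])CC`, which bears O1, C3 and N7, and partner B is `[CH2:5]=[CH:4]C`, which bears C4 and C5. Two bonds must form, C3-C5 and O1-C4, while C3-N7 drops to a single bond and C5-C4 drops to a single bond.

How long would the new bonds be at the transition state? The forecaster expected C3-C5 to be the more advanced bond because it thought C3 and C5 the best-matched orbital pair. The forecaster expected O1-C4 to trail because it reasoned that the methyl group on C4 and the electronegative oxygen would hold that bond back. What would such a transition state look like? The forecaster judged that bond distances of the kind it pictured would belong to a central transition state. And how much would it cost to get there? The forecaster reasoned that a simple alkene without activation should decide the barrier above the encounter complex.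

Each of those claims needs testing, and the first thing to establish is whether one saddle point connects the two ends. The path has a single stage, and the transition state has a single imaginary frequency of 404i cm-1.

Now the lengths. The optimised transition state has C3-C5 at 2.16 Å at the transition state. The forecast of 2.17 Å for C3-C5 proved 0.01 Å too long, which counts as a hit. On the oxygen side, the structure shows O1-C4 at 2.18 Å, and the forecast of 2.32 Å for O1-C4 proved 0.14 Å too long, which counts as a hit. For scale, the ring closes with C3-C5 at 1.54 Å at the product end of the path and O1-C4 at 1.45 Å. How is the motion across the saddle point shared out? C3-C5 makes up 68% of the stretching of the two forming bonds in the imaginary mode, and O1-C4 makes up 32% of the stretching of the two forming bonds in the imaginary mode.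

Lengths alone leave a question open: how far has the bonding come? That needs a definition first: the bond orders are of Wiberg's kind, in the IAO basis and the charges are IAO charges, at B3LYP-D3(BJ)/def2-SVP. The transition state carries a C3-C5 bond order of 0.40 at the transition state and an O1-C4 bond order of 0.31. The bonds already present in the partners stand at a C3-N7 bond order of 1.37, a C5-C4 bond order of 1.54 and an N7-O1 bond order of 1.22. Counted as change, C3-C5 has made 40% of its change in bond order, and O1-C4 has made 33% of its change in bond order. On average the two forming bonds stand at 37% of their change in bond order. The blind forecast that the transition state would be central does not hold: this is an early transition state.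

That leaves the cost, and before any energy comes a convention: unless the sentence names something else, read every energy as electronic energy at ωB97M-V/def2-TZVP on geometries from B3LYP-D3(BJ)/def2-SVP in the gas phase and every barrier as measured from the complex of the two partners. What does reshaping the partners demand, and what comes back from their contact? The 13.9 kcal/mol of electronic energy to distort partner A, the 7.0 kcal/mol of electronic energy to distort partner B and the electronic interaction energy of -14.8 kcal/mol between them add up to the barrier of 6.1 kcal/mol in electronic energy above the separated molecules at B3LYP-D3(BJ)/def2-SVP in the gas phase. The overall balance of the step comes next, and for it the calculation arrives at a -31.5 kcal/mol reaction energy in electronic energy between the minima at the two ends of the path at ωB97M-V/def2-TZVP//B3LYP-D3(BJ)/def2-SVP in the gas phase. And the climb from the complex itself? Here the computed value is a 15.7 kcal/mol barrier in electronic energy above the complex of the two partners at ωB97M-V/def2-TZVP//B3LYP-D3(BJ)/def2-SVP in the gas phase. The blind forecast of 17.5 kcal/mol for the barrier in electronic energy above the complex of the two partners at ωB97M-V/def2-TZVP//B3LYP-D3(BJ)/def2-SVP in the gas phase proved 1.8 kcal/mol too high, which counts as a hit.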